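`C[Si](C)(C)Cc1ccc[n:3][c:6]1[N:5]=[N+:9]=[N-:1]`

Azide closure on a pyridine, one pair, for later use. Start from the drawing. Both reactants have an azide chain on C6 of a pyridine ring, and C6 is bonded to the ring nitrogen N3. The chain runs N5, N9, N1, with N5 on C6 and N1 at the free end. The (trimethylsilyl)methyl member is `C[Si](C)(C)Cc1cccnc1N=[N+]=[N-]` and the acetyl(methyl)amino member is `CC(=O)N(C)c1cccnc1N=[N+]=[N-]`. The step itself, drawn for the (trimethylsilyl)methyl member, is `C[Si](C)(C)Cc1ccc[n:3][c:6]1[N:5]=[N+:9]=[N-:1]>>C[Si](C)(C)Cc1ccc[n:3]2[c:6]1[n:5][n:9][n:1]2`. N3-N1 is the one bond that forms. The product carries a new five-membered ring of four nitrogens and one carbon, fused onto the pyridine.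

What differs between the two? Only the group on the ring carbon next to C6. That ring carbon is bonded to C6 and stands two bonds away from N3. In one member the group is attached through a methylene carbon that carries the silicon; in the other, through an amide nitrogen that carries a methyl and an acetyl group.

The forecaster reasoned that N3 would attack N1 as a nucleophile. It reasoned that the varied group would act on N3 through inductive and field effects and through contact with the azide chain. The forecaster thought the silicon-bearing group would release electrons and make N3 more nucleophilic. It judged that this group would leave the azide free to turn toward N3. The forecaster argued that the amide lone pair would be tied up with the carbonyl and that the group would draw density out of the ring. It pictured the carbonyl oxygen or the methyl close to the azide, with some repulsion at the transition state. The forecaster concluded that the (trimethylsilyl)methyl member should have the lower barrier, and it guessed a size for the gap.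

The level is ωB97M-V/def2-TZVP//B3LYP-D3(BJ)/def2-SVP in the gas phase and the energies are given in electronic energy, unless something else is named; a barrier is counted from the reactant at its lowest located minimum. The blind forecast that the (trimethylsilyl)methyl member would have the lower barrier holds: the barrier in electronic energy above the reactant at its lowest located minimum at ωB97M-V/def2-TZVP//B3LYP-D3(BJ)/def2-SVP in the gas phase for the acetyl(methyl)amino member, 21.1 kcal/mol, is higher than that for the (trimethylsilyl)methyl member, 19.9 kcal/mol. On the gap itself, the blind forecast of 1.5 kcal/mol for the gap by which the (trimethylsilyl)methyl member would lie below the other, both barriers taken in electronic energy above the reactant at its lowest located minimum at ωB97M-V/def2-TZVP//B3LYP-D3(BJ)/def2-SVP in the gas phase, came out 0.3 kcal/mol too large, which counts as a hit. Member against member, the barrier in electronic energy above the reactant at its lowest located minimum at ωB97M-V/def2-TZVP//B3LYP-D3(BJ)/def2-SVP in the gas phase of the acetyl(methyl)amino member lies 1.2 kcal/mol above that of the (trimethylsilyl)methyl member.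

Now each transition state. The bond to ask about is N3-N1, along with the charges on its two ends. A note on terms: by bond order is meant the Wiberg bond order in the IAO basis, by charge the IAO charge, at B3LYP-D3(BJ)/def2-SVP. The two members are about the same in the share of its change in bond order that N3-N1 has made, the charge on N3 and the charge on N1, all at the transition state. On position along the path, the transition state is early in both members.

Where does the step end? The reaction energy in electronic energy between the separate, relaxed molecules of the two sides at ωB97M-V/def2-TZVP//B3LYP-D3(BJ)/def2-SVP in the gas phase for the (trimethylsilyl)methyl member, -6.6 kcal/mol, is lower than that for the acetyl(methyl)amino member, -4.0 kcal/mol. One more pair of barriers closes these notes: the barrier in electronic energy above the reactant at its lowest located minimum at B3LYP-D3(BJ)/def2-SVP in the gas phase for the (trimethylsilyl)methyl member, 20.0 kcal/mol, is lower than that for the acetyl(methyl)amino member, 21.1 kcal/mol.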